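`CC(C)Oc1ccc(-[c:4]2[n:7][n:9][n:2](C)[n:6]2)cc1`

On the ring carbon C4 of the tetrazole sits a benzene ring, and the para position of that benzene ring carries an isopropoxy group through its oxygen. On the ring nitrogen N2 sits a methyl group, and N6, N7 and N9 carry no substituent. The reaction as drawn is `CC(C)Oc1ccc(-[c:4]2[n:7][n:9][n:2](C)[n:6]2)cc1>>CC(C)Oc1ccc([C:4]#[N+:6][N-:2]C)cc1.[N:7]#[N:9]`. The step drawn here, read from left to right, is a loss of dinitrogen from a 2,5-disubstituted tetrazole to a nitrile imine. The reactant, `CC(C)Oc1ccc(-[c:4]2[n:7][n:9][n:2](C)[n:6]2)cc1`, has a five-membered ring of one carbon and four nitrogens. Going round it from C4, the atoms are N7, N9, N2 and N6, and N6 closes the ring back to C4. The neighbouring atoms N7 and N9 leave together as dinitrogen, `[N:7]#[N:9]`. Two bonds break for this: C4-N7 at one end of the pair and N2-N9 at the other. No bond forms between atoms that were apart in the reactant. The atoms N7 and N9 stay bonded to each other, and N9-N7 is the triple bond of the dinitrogen as drawn. The remaining atoms of the ring make up the open chain of `C[N-:2][N+:6]#[C:4]c1ccc(OC(C)C)cc1`, where C4-N6 is drawn as a triple bond. In that product C4 bears the benzene ring and its triple bond to N6, N6 bears a formal positive charge and stays bonded to N2, and N2 bears a formal negative charge and its methyl group. The two formal charges cancel, and the reactant as drawn has none. The geometries come from B3LYP-D3(BJ)/def2-SVP; the barriers, electronic energies in the gas phase, count from the minimum at the reactant end of the path. The barrier of this step: 43.9 kcal/mol at B3LYP-D3(BJ)/def2-SVP; 40.1 kcal/mol at B3LYP-D3(BJ)/def2-TZVP; the move, -3.8 kcal/mol. Eight of ten of the 40 steps of its class computed alike show a move between -3.6 kcal/mol and -3.3 kcal/mol, with a median of -3.4 kcal/mol: this step lies under the lower end of that span. A next step of this class computed alike: its barrier at B3LYP-D3(BJ)/def2-SVP plus the class's median, give or take 0.2 kcal/mol, is what to expect at B3LYP-D3(BJ)/def2-TZVP: it held in eight of ten or more of these steps. Tried on this step: 40.5 kcal/mol expected, 40.1 kcal/mol found at B3LYP-D3(BJ)/def2-TZVP: off by 0.4 kcal/mol, outside the allowance.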